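`C[SiH:8](C)[CH2:1][C:4](C(F)F)=[O:3]>>C[SiH:8](C)[O:3][C:4](C(F)F)=[CH2:1]`

`C[SiH:8](C)[CH2:1][CH:4]=[O:3]>>C[SiH:8](C)[O:3][CH:4]=[CH2:1]`

As drawn, from left to right, either reaction is a 1,3-shift of a silyl group from carbon to oxygen. One group on C4 separates the two structures: the difluoromethyl member bears a difluoromethyl group there, and the hydrogen member bears a hydrogen atom. In each reactant C4 is the carbonyl carbon, doubly bonded to O3 and singly bonded to the methylene carbon C1, so the difluoromethyl member starts from a ketone and the hydrogen member from an aldehyde. C1 also carries the silicon atom Si8, which bears two methyl groups and one hydrogen atom. In both reactions Si8-O3 forms and Si8-C1 breaks, while C1-C4 rises to a double bond and C4-O3 drops to a single bond. The varied group thus sits on C4, an atom directly bonded to both O3 and C1 and part of neither Si8-O3 nor Si8-C1. Each product is a silyl enol ether with a terminal methylene group at C1.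

At 1.0 kcal/mol or less a gap counts as too close to call; each structure is optimised at B3LYP-D3(BJ)/def2-SVP, and the harmonic frequencies are computed on it at the same level; the zero of both barriers is the reactant at its lowest located minimum; the level B3LYP-D3(BJ)/def2-SVP and the gas phase apply to every barrier here; the free energies are for 298.15 K, each molecule taken as an ideal gas at 1 atm. In electronic energy the barrier is 37.8 kcal/mol for the difluoromethyl member and 35.0 kcal/mol for the hydrogen member: the hydrogen member has the lower barrier, by 2.8 kcal/mol. The difluoromethyl member's barrier stands at 37.3 kcal/mol and the hydrogen member's at 35.3 kcal/mol in free energy; the hydrogen member's is the lower by 2.0 kcal/mol. With the change of the kind of energy the difluoromethyl member's barrier moves by -0.5 kcal/mol and the hydrogen member's by +0.3 kcal/mol: the gap (the hydrogen member's barrier less the difluoromethyl member's) goes from -2.8 kcal/mol to -2.0 kcal/mol and so moves by 0.8 kcal/mol. Taking the counted pairs of the class together, 196 pairs of 185 reactions, barriers move by 0.4 kcal/mol in the median, gaps by 0.5 kcal/mol, each taken without its sign; in eight of ten pairs the gap moves by 0.9 kcal/mol at most; 127 of the pairs have a gap that is called in electronic energy: in free energy the order is kept in 105 of these, turned round in none and too close to call in 22; the count takes in this pair too. If a further pair of this class is in question, what the gap is in electronic energy serves as the estimate in free energy, and eight of ten stay within 0.9 kcal/mol of that; a barrier by itself moves by 0.4 kcal/mol in the median, no further than a gap (0.5 kcal/mol); what is counted is what the change of the kind of energy does to a pair's gap, not the error of the harmonic treatment. Worked on this pair: a move of 0.8 kcal/mol, within the allowance of 0.9 kcal/mol; the pair's order holds: the hydrogen member has the lower barrier in electronic energy and in free energy.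

How often such an estimate holds was counted on some computed cases of the class; for further cases it may hold less often.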